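The ring in which the bonds change has five atoms: three come from one molecule and two from its partner. Acetonitrile oxide, `C[C:8]#[N+:5][O-:6]`, supplies C8, N5 and O6. C8 carries a methyl group and is triply bonded to N5. N5 bears the formal plus charge and is singly bonded to O6, the end atom, which bears the formal minus charge.

The partner is an acetyl-substituted benzoquinone, `CC(=O)[C:2]1=[CH:7]C(=O)C=CC1=O`, and it supplies C2 and C7. Its six-membered carbon ring holds two ring carbonyl groups, placed opposite each other, and two carbon-carbon double bonds. The one that reacts joins C2 and C7. C2 carries the acetyl group and is also bonded to a ring carbonyl carbon. C7 carries a hydrogen and is bonded to the other ring carbonyl carbon. The second ring double bond has a hydrogen on each of its carbons and takes no part in the change.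

In a single step, a new bond forms at C8-C7 and a new bond forms at O6-C2. In that same step, C8-N5 drops to a double bond and C7-C2 drops to a single bond.

The product is `CC(=O)[C@:2]12C(=O)C=CC(=O)[C@H:7]1[C:8](C)=[N:5][O:6]2`. Its new five-membered ring runs C2, C7, C8, N5, O6 and is fused to the six-membered carbon ring through the bond between C2 and C7. The methyl group stays on C8, which is now doubly bonded to N5. C7 keeps its hydrogen and its ring carbonyl neighbour. C2 now has four bonds to non-hydrogen atoms: to O6, to the acetyl group, to its ring carbonyl carbon and to C7. Both ring carbonyl groups and the remaining ring double bond stand in the product as they stood in the quinone, and the formal charges are gone.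

54 reactions that we have computed ourselves make up a card of this reaction's class: each, as drawn, a 1,3-dipolar cycloaddition of a nitrile oxide to an alkene, each with a path that joins its two ends; all of them pair a nitrile oxide with a doubly activated cyclic alkene. At ωB97M-V/def2-TZVP//B3LYP-D3(BJ)/def2-SVP in the gas phase, all energies are electronic; a barrier counts from the separated molecules. On the card the middle eight tenths of the barriers run from 5.1 kcal/mol to 12.6 kcal/mol, around a median of 7.4 kcal/mol. Tried on its own members, each left out in turn, the median of the others misses the calculated barrier by 2.3 kcal/mol on the mean; 56% of these estimates lie within two kcal/mol. This reaction's own estimate, made without it, is 7.5 kcal/mol. Computed for this reaction itself, the barrier is 3.3 kcal/mol. Among the card's barriers this one lies under the lower end of the span that holds eight of ten. The estimate is 4.2 kcal/mol too high; this miss is larger than the card's mean error, 2.3 kcal/mol. At the saddle point, C8-C7: between 2.11 Å and 2.24 Å in eight of ten of the card's reactions, 2.17 Å by the card's estimate, 2.08 Å in the calculation; O6-C2: between 2.20 Å and 2.38 Å in eight of ten of the card's reactions, 2.29 Å by the card's estimate, 2.31 Å in the calculation. By how far its bonds have changed, this is an early transition state.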